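`Fc1ccc([C@@H:2]2[CH2:8][CH:9]=[N:1]2)cc1>>Fc1ccc(/[CH:2]=[N:1]/[CH:9]=[CH2:8])cc1`

`O=[N+]([O-])c1cccc([C@@H:2]2[CH2:8][CH:9]=[N:1]2)c1>>O=[N+]([O-])c1cccc(/[CH:2]=[N:1]/[CH:9]=[CH2:8])c1`

The two reactions shown share their class: either one, taken from left to right as drawn, is a four-electron ring opening of a 1-azetine.

In the 4-fluorophenyl member and the 3-nitrophenyl member alike, the left-hand side is a four-membered ring containing one nitrogen atom and the right-hand side is an open chain with no ring at that place. The ring atoms on the left-hand side are N1, C2, C8 and C9, with a double bond between C9 and N1 and the aryl group on C2. The chain on the right-hand side runs C2, N1, C9, C8, with a double bond at each end, the aryl group at the C2 end and a terminal methylene at C8. The changes between the two sides are the same in both members. C8-C2 breaks, and the ring is gone. N1-C2 rises to a double bond. C8-C9 rises to a double bond. C9-N1 drops to a single bond. The one group that is changed is the aryl group: 4-fluorophenyl in one member, 3-nitrophenyl in the other. On both sides it is attached directly to C2, an atom whose bonds change. The fluorine atom stands para to the aryl carbon attached to C2, and the nitro group stands meta to that carbon.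

Right-hand side less left-hand side, taken between the reactant and the product, each at its lowest located minimum: that is either member's reaction energy; neither the kind of energy nor the level changes: each number is an electronic reaction energy at B3LYP-D3(BJ)/def2-SVP; lower means more negative or less positive, and a lower member is named only where the two differ by more than 1.0 kcal/mol; structures are not part of the comparison: reactants and products are the gas-phase ones in both media. In the gas phase, -16.2 kcal/mol is computed as the reaction energy of the 4-fluorophenyl member, -15.0 kcal/mol as that of the 3-nitrophenyl member: a difference of 1.2 kcal/mol, and the 4-fluorophenyl member lies lower. The 4-fluorophenyl member has a reaction energy of -15.7 kcal/mol in a conductor-like polarizable continuum model of toluene, the 3-nitrophenyl member one of -14.4 kcal/mol: a difference of 1.3 kcal/mol, and the 4-fluorophenyl member lies lower. The difference, the 3-nitrophenyl member's reaction energy less the 4-fluorophenyl member's, is itself a reaction energy: that of a formal exchange, the 3-nitrophenyl member's reaction run forwards and the 4-fluorophenyl member's run backwards. On going from the gas phase to the conductor-like model of toluene the reaction energy of the 4-fluorophenyl member shifts by +0.5 kcal/mol, the one of the 3-nitrophenyl member by +0.6 kcal/mol; the difference was +1.2 kcal/mol and becomes +1.3 kcal/mol: a change of 0.1 kcal/mol. In this class, where 313 pairs of 264 reactions are counted, this change of medium shifts a reaction energy by 0.5 kcal/mol and the difference within a pair by 0.2 kcal/mol, median sizes; in eight pairs out of ten the difference changes by at most 0.5 kcal/mol; a lower member can be named in the gas phase in 232 pairs: in the conductor-like model of toluene the same member is lower in 225, the other in none, and the call is too close in 7; this pair was itself counted. For one more pair from the class, take the difference in the conductor-like model of toluene to be its value in the gas phase: within 0.5 kcal/mol of that value eight times out of ten; of the 232 ranked pairs the ranking survives in 225; one reaction energy alone shifts by 0.5 kcal/mol in the median, at least double the 0.2 kcal/mol of a difference; the accuracy of the continuum model is not what these counts test. Held against that rule, this pair's difference changes by 0.1 kcal/mol, within the rule's 0.5 kcal/mol; and the 4-fluorophenyl member keeps the lower reaction energy from the gas phase to the conductor-like model of toluene.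

How often such an estimate holds was counted on some computed cases of the class; for further cases it may hold less often.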